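Let us begin with what is on the board: the diene `Cl/[CH:9]=[CH:8]/[CH:4]=[CH2:5]` and the aldehyde `FC[CH:1]=[O:3]`. On the diene, chlorine sits on C9, the inner carbons C8 and C4 carry only hydrogen, and C5 is a bare methylene end. On the aldehyde, C1 carries the fluoromethyl group and a hydrogen, and O3 is bonded to C1 alone.

Now the fork. We can join these two molecules in two ways, and each way makes two new bonds and closes a ring of six atoms. In the ortho pairing, drawn as `Cl/[CH:9]=[CH:8]/[CH:4]=[CH2:5].FC[CH:1]=[O:3]>>FC[C@@H:1]1[C@H:9](Cl)[CH:8]=[CH:4][CH2:5][O:3]1`, C9-C1 forms and C5-O3 forms. In the meta pairing, drawn as `Cl/[CH:9]=[CH:8]/[CH:4]=[CH2:5].FC[CH:1]=[O:3]>>FC[C@@H:1]1[CH2:5][CH:4]=[CH:8][C@H:9](Cl)[O:3]1`, C5-C1 forms and C9-O3 forms. Either way C8-C4 rises to a double bond, while C9-C8, C4-C5 and C1-O3 each drop to a single bond. Each pairing then comes in an endo and an exo form, which gives us four paths from the same starting structures.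

What might we guess from the drawings alone? The forecaster reasoned that the chlorine lone pair would push electron density through the diene toward C5. It reasoned that C1 would be the electron-poor end of the aldehyde. The forecaster argued that the ortho paths would have a poor electronic match, with C9 attacking C1 and the oxygen bonding to the bare C5. The forecaster thought that endo meta would lie just below exo meta, with the fluoromethyl group lying compactly over the diene. The forecaster reasoned that endo ortho would put the fluoromethyl group and the chlorine on the same face, and that exo ortho would therefore come below endo ortho. The forecaster expected that the barriers would rise in the order endo meta, exo meta, exo ortho, endo ortho.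

A word on our energies: the level is ωB97M-V/def2-TZVP//B3LYP-D3(BJ)/def2-SVP in the gas phase, the energies are given in electronic energy and a barrier is counted from the separated molecules, unless something else is named. For the four barriers, the blind forecast that the barriers would rise in the order the endo meta path, the exo meta path, the exo ortho path and the endo ortho path holds as far as the calculation tells them apart: in rising order of the barrier in electronic energy above the separated molecules at ωB97M-V/def2-TZVP//B3LYP-D3(BJ)/def2-SVP in the gas phase: the endo meta path, 21.2 kcal/mol; the exo meta path, 22.9 kcal/mol; the exo ortho path, 24.5 kcal/mol, and the endo ortho path, 24.8 kcal/mol, about the same.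

Let us walk up to the saddle points, and for that we fix our terms: the bond orders are of Wiberg's kind, in the IAO basis and the charges are IAO charges, at B3LYP-D3(BJ)/def2-SVP. Take the meta pair. The optimised structures have lengths of 1.96 Å for C5-C1 and 2.12 Å for C9-O3 at the transition state of the endo meta path, and lengths of 1.98 Å for C5-C1 and 2.13 Å for C9-O3 at the transition state of the exo meta path. In these two, at the transition state of the endo meta path, C9-O3 is less advanced than C5-C1, and C5-C1 is further along than C9-O3 at the transition state of the exo meta path. Over on the ortho pair we find lengths of 2.06 Å for C9-C1 and 1.99 Å for C5-O3 at the transition state of the endo ortho path, and lengths of 2.11 Å for C9-C1 and 2.00 Å for C5-O3 at the transition state of the exo ortho path.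

Where on the path do these four stand? The transition state of the endo meta path is early, and the transition state of the exo meta path is early. On the ortho side, the transition state of the exo ortho path is early, and the transition state of the endo ortho path is central.

Let us put the two meta paths side by side. The endo meta path is favoured over the exo meta path, of the paths computed, and in the calculation the barrier in electronic energy above the separated molecules at ωB97M-V/def2-TZVP//B3LYP-D3(BJ)/def2-SVP in the gas phase of the endo meta path lies 1.7 kcal/mol below that of the exo meta path. Across the board to the ortho side, the barrier in electronic energy above the separated molecules at ωB97M-V/def2-TZVP//B3LYP-D3(BJ)/def2-SVP in the gas phase of the endo ortho path lies 3.6 kcal/mol above that of the endo meta path.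

What separates these saddle points? We look at the oxygen, the atom common to all four new carbon-oxygen bonds. The calculation arranges the paths in rising order of the charge on O3 at the transition state: the endo meta path, -0.47 e, and the exo meta path, -0.47 e, about the same; the endo ortho path, -0.44 e, and the exo ortho path, -0.42 e, about the same.

Does the charge on O3 go along with the barrier here?

Among the four paths, in every pair that differs in both, the lower barrier in electronic energy above the separated molecules at ωB97M-V/def2-TZVP//B3LYP-D3(BJ)/def2-SVP in the gas phase goes with the more negative charge on O3 at the transition state; in one further pair the barrier differs though that charge does not.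

Now the reaction energies. The calculation has them in rising order of the reaction energy in electronic energy between the separate, relaxed molecules of the two sides at ωB97M-V/def2-TZVP//B3LYP-D3(BJ)/def2-SVP in the gas phase: the exo meta path, -34.6 kcal/mol; the endo meta path, -33.0 kcal/mol; the exo ortho path, -29.9 kcal/mol, and the endo ortho path, -29.6 kcal/mol, about the same.

Does the reaction energy go along with the barrier here?

Among the four paths, in four of the five pairs that differ in both, the lower barrier in electronic energy above the separated molecules at ωB97M-V/def2-TZVP//B3LYP-D3(BJ)/def2-SVP in the gas phase goes with the lower reaction energy between the separate, relaxed molecules of the two sides, in the other one with the higher.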